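In `C[CH:1]=[N+:2]=[N-:9].C/[N:7]=[CH:3]/CC(F)F>>C[C@@H:1]1[N:2]=[N:9][N:7](C)[C@@H:3]1CC(F)F` you have two bonds to make, C1-C3 and N9-N7, and nothing drawn breaks outright: C1-N2 drops to a single bond and C3-N7 drops to a single bond. The step drawn here, read from left to right, is a 1,3-dipolar cycloaddition of a diazo compound to an imine. What does the diazo compound bring? C1 carries a methyl group and one hydrogen and stands double-bonded to N2, which bears the formal plus charge; N2 is double-bonded to the terminal N9, which bears the formal minus charge. And the imine? N7 carries a methyl group and stands double-bonded to C3; C3 carries one hydrogen and a methylene group, and that methylene group leads on to a carbon with two fluorines and one hydrogen. What do you get when the two molecules are joined? You get a five-membered ring of C1, N2, N9, N7 and C3, with the formal charges on N2 and N9 gone. C1 and C3 are now stereocentres: C1 bears the methyl group and C3 the fluorinated side chain, while N7 keeps its methyl group as a ring nitrogen with three single bonds. One level throughout, B3LYP-D3(BJ)/def2-SVP, geometries and harmonic frequencies included; 298.15 K, ideal gases at 1 atm each; in this class two molecules meet at the saddle point; each barrier is taken from the separated molecules. From electronic to Gibbs free energy a barrier adds three changes: zero-point energy, thermal enthalpy, and entropy times minus the temperature. In electronic energy the barrier is 12.0 kcal/mol, in free energy 28.0 kcal/mol: this step's correction comes to +16.0 kcal/mol. The entropy term alone comes to +15.1 kcal/mol: at the saddle point two molecules move as one unit, and free motion has turned into vibration. Four in five of 67 counted steps of the class show a correction from +13.8 kcal/mol to +15.9 kcal/mol, median +14.7 kcal/mol; this step's correction lies over that range. With 14.7 kcal/mol added, the electronic barrier met the barrier in free energy within 1.2 kcal/mol in at least four of five counted steps; the same serves for a further step of the class. This step's own sum, 26.7 kcal/mol, misses the computed 28.0 kcal/mol by 1.3 kcal/mol: outside the margin.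

How often such an estimate holds was counted on some computed cases of the class; for further cases it may hold less often.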